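In `C/[N:2]=[C:4](C)/[C:5](N)=[CH:8]\O>>C[N:2]1[C:4](C)=[C:5](N)[C@@H:8]1O`, C8-N2 has to be made, and the double bonds C4-N2 and C5-C8 have to be given up, each to a single bond. Steps of two public data sets, computed anew, with the same pattern of forming, breaking and order-changing bonds between the same elements make up its class. The reactant is a neutral open-chain azadiene with the backbone N2, C4, C5, C8. N2 and C4 are joined by the double bond of an imine, C4 and C5 by a single bond, and C5 and C8 by a carbon-carbon double bond. N2 carries a methyl group and no hydrogen. C4 carries a second methyl group. C5 carries an amino group, and C8 carries a hydroxyl group and one hydrogen. The two ends of the backbone are N2 and C8, and these are the atoms that have to meet. The amino group, the hydroxyl group and both methyl groups remain on their atoms, and no hydrogen changes its atom. Neither structure has an atom with a formal charge, and the step leads from a single reactant to a single product. In the middle of the backbone, C5-C4 rises to a double bond. At the saddle point the reacting atoms form a ring of four atoms. The product is an azetine: a four-membered ring of one nitrogen and three carbons, closed by the new bond C8-N2. Its ring double bond is C5-C4, with the methyl group on C4 and the amino group on C5. N2 now bears three single bonds, to its methyl group, C4 and C8. C8 is now a saturated ring carbon bearing the hydroxyl group and one hydrogen, a stereocentre as drawn. Barriers from the minimum at the reactant end of the path, in electronic energy, in the gas phase, on geometries optimised at B3LYP-D3(BJ)/def2-SVP. At B3LYP/def2-SVP this step's barrier is 57.4 kcal/mol, at B3LYP-D3(BJ)/def2-SVP 57.9 kcal/mol: a move by +0.5 kcal/mol. In its class, 261 steps computed alike, the same change comes to -0.1 kcal/mol in the median and to between -0.7 kcal/mol and +0.4 kcal/mol in eight of ten: this step lies over the upper end of that span. A small median move, -0.1 kcal/mol: what counts on a next step of this class computed alike is the allowance, 0.6 kcal/mol around the barrier at B3LYP/def2-SVP with the median added: it held in eight of ten or more of these steps. This step's own sum, 57.3 kcal/mol, misses its barrier at B3LYP-D3(BJ)/def2-SVP by 0.6 kcal/mol: within the allowance; the allowance is the longer of the span's two sides, so a step beyond the span's nearer end can still lie within the allowance; with nothing added the two barriers lie 0.5 kcal/mol apart; this step is one of the 261 steps counted.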